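The bonds to be made can be read from the labels of the reaction as drawn, `CC(=O)/[CH:6]=[CH:5]/[CH:3]=[CH2:4].c1cc(C[CH:8]=[O:2])co1>>CC(=O)[C@@H:6]1[CH:5]=[CH:3][CH2:4][O:2][C@H:8]1Cc1ccoc1`: C6-C8 forms and C4-O2 forms. Each pair of atoms bonded at the start stays bonded in the product. What is given up is double-bond character: C6-C5 drops to a single bond, C3-C4 drops to a single bond and C8-O2 drops to a single bond, while C5-C3 rises to a double bond.

Which atoms are these? The first molecule is a chain of four carbons, C6, C5, C3 and C4, with an acetyl group on C6 and a methylene end at C4. The second is an aldehyde, with C8 and O2 as its carbonyl group and a methylene group joining C8 to a furan ring. The atoms C6, C5, C3, C4, O2 and C8 make up the new ring of six atoms in the product, which carries the acetyl group on C6 and the furan ring, through its methylene group, on C8.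

As drawn, from left to right, this step is a hetero-Diels-Alder reaction of a diene with a heterodienophile.

The transition state between the two ends is exo, with the acetyl carbonyl group s-trans to the C6-C5 double bond, and its reacting atoms form a ring of six.

How high is the barrier to that saddle point? Unless something else is named, barriers are counted from the separated molecules and given in electronic energy, in the gas phase, at ωB97M-V/def2-TZVP//B3LYP-D3(BJ)/def2-SVP. For this pair of molecules the calculation gives a barrier of 23.1 kcal/mol at ωB97M-V/def2-TZVP//B3LYP-D3(BJ)/def2-SVP in the gas phase, in electronic energy, above the separated molecules.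

From where is that climb counted? The separated molecules are one starting point. The same saddle point also carries a barrier of 29.2 kcal/mol at ωB97M-V/def2-TZVP//B3LYP-D3(BJ)/def2-SVP in the gas phase, in electronic energy, above the complex of the two partners.

How far apart do the two zeros lie with the method that optimised the structures? Counted from the complex of the two partners the barrier in electronic energy at B3LYP-D3(BJ)/def2-SVP in the gas phase is 8.5 kcal/mol higher than counted from the separated molecules. One caution: in a basis of this size each partner borrows the other's basis functions once the two are close, which lowers the complex and the transition state by a few kcal/mol against the separated molecules (basis-set superposition).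

What happens to the number when the structures stay and the method changes? Keeping the structures of the saddle point and of the minima on both sides as B3LYP-D3(BJ)/def2-SVP gave them, the barrier in electronic energy above the separated molecules in the gas phase is 17.5 kcal/mol at B3LYP-D3(BJ)/def2-SVP, 28.6 kcal/mol at B3LYP/6-31G(d), 21.0 kcal/mol at M06-2X/6-311+G(d,p), 15.7 kcal/mol at PBE0-D3(BJ)/def2-SVP and 23.1 kcal/mol at ωB97M-V/def2-TZVP.

Take the changes one at a time. Going from B3LYP-D3(BJ)/def2-SVP to B3LYP/6-31G(d)//B3LYP-D3(BJ)/def2-SVP, in electronic energy in the gas phase, raises the barrier, counted from the separated molecules, by 11.1 kcal/mol. Next, going from B3LYP-D3(BJ)/def2-SVP to M06-2X/6-311+G(d,p)//B3LYP-D3(BJ)/def2-SVP, in electronic energy in the gas phase, raises the barrier, counted from the separated molecules, by 3.5 kcal/mol. Finally, going from B3LYP-D3(BJ)/def2-SVP to PBE0-D3(BJ)/def2-SVP//B3LYP-D3(BJ)/def2-SVP, in electronic energy in the gas phase, lowers the barrier, counted from the separated molecules, by 1.8 kcal/mol.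

Where does the step lead, once both new bonds stand in the ring?

The step has a -18.4 kcal/mol reaction energy at ωB97M-V/def2-TZVP//B3LYP-D3(BJ)/def2-SVP in the gas phase, in electronic energy, between the minima at the two ends of the path. The path shows a -14.0 kcal/mol reaction energy at B3LYP-D3(BJ)/def2-SVP in the gas phase, in electronic energy, between the minima at the two ends of the path.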